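What is the barrier of the step `Fc1c(F)c(F)c([C:8](=[O:7])[N-:6][N+:2]#[C:9]c2ccccc2)c(F)c1F>>Fc1c(F)c(F)c(-[c:8]2[o:7][c:9](-c3ccccc3)[n:2][n:6]2)c(F)c1F`, and how does the quoted number depend on the kind of energy and on the level of theory?

The new bond is C9-O7, and no bond breaks as drawn. C8-O7 drops to a single bond, N6-C8 rises to a double bond, and C9-N2 drops from a triple to a double bond. The reactant carries a formal negative charge on N6 and a formal positive charge on N2, and the product carries neither. The pentafluorophenyl group stays on C8 and the phenyl group stays on C9. The product holds a five-membered ring of one oxygen, two nitrogens and two carbons. The step drawn here, read from left to right, is a ring closure of an N-acyl nitrile imine to a 1,3,4-oxadiazole.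

How high is the saddle point above the reactant? How far does that figure move with the kind of energy, and how far with the level of theory?

To fix the starting point, barriers are counted from the reactant at its lowest located minimum; unless something else is named they are given in electronic energy, in the gas phase, at ωB97M-V/def2-TZVP//B3LYP-D3(BJ)/def2-SVP. The calculation assigns this ring closure a barrier in electronic energy above the reactant at its lowest located minimum at ωB97M-V/def2-TZVP//B3LYP-D3(BJ)/def2-SVP in the gas phase that comes to 5.7 kcal/mol.

Zero-point energy is the next kind, and with it the step has a barrier in electronic energy with zero-point energy above the reactant at its lowest located minimum at ωB97M-V/def2-TZVP//B3LYP-D3(BJ)/def2-SVP in the gas phase that comes to 5.2 kcal/mol. Enthalpy comes next, with a barrier in enthalpy above the reactant at its lowest located minimum at ωB97M-V/def2-TZVP//B3LYP-D3(BJ)/def2-SVP in the gas phase that comes to 4.6 kcal/mol. For free energy, the ring closure has a barrier in free energy (harmonic, 1 atm) above the reactant at its lowest located minimum at ωB97M-V/def2-TZVP//B3LYP-D3(BJ)/def2-SVP in the gas phase that comes to 6.5 kcal/mol. Going from electronic energy to free energy (harmonic, 1 atm) at B3LYP-D3(BJ)/def2-SVP in the gas phase moves the barrier, counted from the reactant at its lowest located minimum, by 0.8 kcal/mol, which counts as about the same.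

The treatment of low modes after Grimme places each vibration's entropy between that of a harmonic oscillator and that of a free rotor, closer to the rotor the softer the vibration, and it leaves zero-point energy and enthalpy harmonic. With that treatment, the step has a barrier in free energy (low modes after Grimme, 1 atm) above the reactant at its lowest located minimum at ωB97M-V/def2-TZVP//B3LYP-D3(BJ)/def2-SVP in the gas phase that comes to 6.1 kcal/mol. The standard state remains to be varied: the harmonic route gives a barrier in free energy (harmonic, 1 M) above the reactant at its lowest located minimum at ωB97M-V/def2-TZVP//B3LYP-D3(BJ)/def2-SVP in the gas phase that comes to 6.5 kcal/mol, and the route after Grimme gives a barrier in free energy (low modes after Grimme, 1 M) above the reactant at its lowest located minimum at ωB97M-V/def2-TZVP//B3LYP-D3(BJ)/def2-SVP in the gas phase that comes to 6.1 kcal/mol.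

Now the geometries stay fixed and the method of the energy calculation varies. The barrier in electronic energy above the reactant at its lowest located minimum in the gas phase, always with the saddle point and the minima on both sides as optimised at B3LYP-D3(BJ)/def2-SVP, comes to 7.1 kcal/mol at B3LYP-D3(BJ)/def2-SVP, 6.3 kcal/mol at B3LYP/6-31G(d), 5.1 kcal/mol at B3LYP-D3(BJ)/6-31G(d), 7.7 kcal/mol at ωB97X-D/def2-SVP and 5.7 kcal/mol at ωB97M-V/def2-TZVP. Each of these can also be set against the level of the geometry itself. In the first comparison, going from B3LYP-D3(BJ)/def2-SVP to B3LYP/6-31G(d)//B3LYP-D3(BJ)/def2-SVP, in electronic energy in the gas phase, moves the barrier, counted from the reactant at its lowest located minimum, by 0.8 kcal/mol, which counts as about the same. In the second, going from B3LYP-D3(BJ)/def2-SVP to B3LYP-D3(BJ)/6-31G(d)//B3LYP-D3(BJ)/def2-SVP, in electronic energy in the gas phase, lowers the barrier, counted from the reactant at its lowest located minimum, by 2.0 kcal/mol. In the third, going from B3LYP-D3(BJ)/def2-SVP to ωB97X-D/def2-SVP//B3LYP-D3(BJ)/def2-SVP, in electronic energy in the gas phase, moves the barrier, counted from the reactant at its lowest located minimum, by 0.6 kcal/mol, which counts as about the same.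

The step ends in the oxadiazole. The ring closure has a -39.2 kcal/mol reaction energy in electronic energy between the minima at the two ends of the path at ωB97M-V/def2-TZVP//B3LYP-D3(BJ)/def2-SVP in the gas phase. The same path has a -31.6 kcal/mol reaction energy in electronic energy between the minima at the two ends of the path at B3LYP-D3(BJ)/def2-SVP in the gas phase.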